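The ring in `CC(=O)[C@@H:2]1[CH:3]=[CH:7][CH2:9][S:4]1(=O)=O` has five members. Sulfur S4 carries two oxygens and sits between C2 and C9. C2 bears an acetyl group and one hydrogen, and it is joined to C3, one end of the ring double bond. C9, on the other side of the sulfur, is a plain methylene joined to C7, the other end of that double bond. The two carbons on sulfur are plainly different: one has a carbonyl group next door, and the other has only its two hydrogens.

Now look at what comes out, `[CH2:9]=[CH:7]/[CH:3]=[CH:2]\C(C)=O` and `O=[S:4]=O`. The sulfur leaves with both its oxygens as sulfur dioxide, and the four carbons stay behind as an open chain with the acetyl group still on C2. C2-S4 breaks and C9-S4 breaks. C2-C3 rises to a double bond, C7-C9 rises to a double bond, and C3-C7 drops to a single bond.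

From the structures alone, one would expect all of this to happen in one go, through a single transition state with no intermediate on the way. The forecaster reasoned that the acetyl group could spread out whatever charge or radical character built up on C2. C9 would have no such help. C2-S4 should therefore stretch first, and C9-S4 should trail it. The forecaster judged that the transition state would be central, with the bond breaking roughly midway. The forecaster reasoned that the acetyl group should lower the barrier by easing the partly freed C2.

Now to the path itself. The level is B3LYP-D3(BJ)/def2-SVP in the gas phase and the energies are given in electronic energy, unless something else is named; a barrier is counted from the minimum at the reactant end of the path. Charges are IAO charges and bond orders are Wiberg bond orders in the IAO basis.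

How many stages does the path have? The blind forecast that the path would run in one stage holds: the path has a single stage.

On the way up, the carbon-sulfur bonds on either side of S4 are the ones to watch: 23% into the stretch of the path in which the bonds change, the electronic energy at B3LYP-D3(BJ)/def2-SVP in the gas phase stands at 12.1 kcal/mol above the minimum at the reactant end of the path; C2-S4 is 2.18 Å long (bond order 0.48), C9-S4 is 2.03 Å long (0.61).

Next comes the top of the climb. Where does the transition state lie? The transition state comes at 46% of the stretch of the path in which the bonds change. The blind forecast that the transition state would be central holds: judged by how far the bond changes have come, the transition state is central.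

The height of that saddle is what a working chemist wants next. The climb to it comes out as a barrier of 18.4 kcal/mol in electronic energy above the minimum at the reactant end of the path at B3LYP-D3(BJ)/def2-SVP in the gas phase. The same climb stands at a barrier of 33.3 kcal/mol in electronic energy above the minimum at the reactant end of the path at ωB97M-V/def2-TZVP//B3LYP-D3(BJ)/def2-SVP in the gas phase. On the height of the climb, the blind forecast of 31.0 kcal/mol for the barrier in electronic energy above the minimum at the reactant end of the path at B3LYP-D3(BJ)/def2-SVP in the gas phase was 12.6 kcal/mol too high.

Back to the two bonds to sulfur. Do C2-S4 and C9-S4 break together or one after the other? C2-S4 is half changed at 38% of the stretch of the path in which the bonds change, and C9-S4 is half changed at 45% of that stretch. The blind forecast that C2-S4 would change before C9-S4 along the path has the numbers leaning its way: they put C2-S4 ahead, though not by enough on every measure for a firm call.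

Past the saddle, the thing to look at is what remains between S4 and the end carbons C2 and C9. 99% into the stretch of the path in which the bonds change, the electronic energy at B3LYP-D3(BJ)/def2-SVP in the gas phase stands at 7.0 kcal/mol above the minimum at the reactant end of the path; C2-S4 is 2.91 Å long (bond order 0.04), C9-S4 is 2.90 Å long (0.05).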